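The question is what the step `CC(Cl)=[C:8]=[O:4].CC[C:1](C)=[C:6]=O>>CC[C@@:1]1(C)/[C:8](=C(\C)Cl)[O:4][C:6]1=O` does: how high its barrier stands and how its saddle point looks.

The forecaster reasoned that the two alkyl groups would make C1 the nucleophilic end and that the chlorine would make C8 the electrophilic one. As drawn, C1-C8 forms and C6-O4 forms. The drawn product holds a four-membered ring.

As drawn, from left to right, this step is a [2+2] cycloaddition of two ketenes to a 4-alkylidene beta-lactone (the diketene type).

Partner A is `CC(Cl)=[C:8]=[O:4]`, which bears O4 and C8, and partner B is `CC[C:1](C)=[C:6]=O`, which bears C1 and C6.

The forecaster reasoned that O4 could reach C6 only after the two ketenes had twisted toward each other. It thought that the contact between C1 and C8 would have to organize the geometry for that closure. The forecaster expected C1-C8 to be clearly on its way to a single bond and C6-O4 to be still distant from the final ring bond.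

On the energy, the forecaster argued that two molecules joining into one would pay a large free-energy penalty for lost translational and rotational freedom. It reasoned that the chlorine and the alkyl groups would keep the electronic part of the climb small, and it concluded that the entropic cost would dominate the barrier. For the overall look of the path, the forecaster reasoned that averaging an advanced carbon-carbon bond against a lagging carbon-oxygen bond would put the transition state in the middle.

Now to the calculation. Barriers are counted from the separated molecules; unless something else is named they are given in free energy (harmonic, 1 M), in the gas phase, at ωB97M-V/def2-TZVP//B3LYP-D3(BJ)/def2-SVP. Over the whole step, the computed balance is a reaction energy of -25.4 kcal/mol in free energy (harmonic, 1 M) between the separate, relaxed molecules of the two sides at ωB97M-V/def2-TZVP//B3LYP-D3(BJ)/def2-SVP in the gas phase.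

The frontier orbitals of the two partners are the place to begin on the barrier. The calculation places the HOMO of partner B at -5.9 eV at B3LYP-D3(BJ)/def2-SVP and the LUMO of partner A at -1.9 eV at B3LYP-D3(BJ)/def2-SVP. The gap from the HOMO of partner B to the LUMO of partner A at B3LYP-D3(BJ)/def2-SVP, 4.0 eV, is smaller than the gap from the HOMO of partner A to the LUMO of partner B at B3LYP-D3(BJ)/def2-SVP, 5.4 eV.

The next question is what reshaping the two partners costs and what their contact pays back. The 33.8 kcal/mol of electronic energy to distort partner A, the 15.2 kcal/mol of electronic energy to distort partner B and the electronic interaction energy of -33.1 kcal/mol between them add up to the barrier of 15.9 kcal/mol in electronic energy above the separated molecules at B3LYP-D3(BJ)/def2-SVP in the gas phase.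

In free energy, the climb comes out as a 30.2 kcal/mol barrier in free energy (harmonic, 1 M) above the separated molecules at ωB97M-V/def2-TZVP//B3LYP-D3(BJ)/def2-SVP in the gas phase. The blind forecast of 30.0 kcal/mol for the barrier in free energy (harmonic, 1 M) above the separated molecules at ωB97M-V/def2-TZVP//B3LYP-D3(BJ)/def2-SVP in the gas phase was 0.2 kcal/mol too low, which counts as a hit.

Turning to the geometry, the optimised structure has C1-C8 at 1.73 Å at the transition state. The forecast of 2.00 Å for C1-C8 was 0.27 Å too long.

For the carbon-oxygen bond, the same structure has C6-O4 at 2.52 Å. The forecast of 2.30 Å for C6-O4 was 0.22 Å too short.

For comparison, the finished ring has C1-C8 at 1.52 Å at the product end of the path and C6-O4 at 1.39 Å.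

Lengths alone leave open how far the electrons have moved. By bond order is meant the Wiberg bond order in the IAO basis, by charge the IAO charge, at B3LYP-D3(BJ)/def2-SVP. The calculation shows C1-C8 with a bond order of 0.65 at the transition state and C6-O4 with a bond order of 0.10. Beside them stand C1-C6 with a bond order of 1.19 and C8-O4 with a bond order of 1.50.

The atoms of the carbon-oxygen bond carry charges as well. The calculation places -0.26 e on O4 at the reactant end of the path and -0.53 e on O4 at the transition state. The matching pair for the other atom of that bond is 0.39 e on C6 at the reactant end of the path and 0.53 e on C6 at the transition state.

What remains is the position of the saddle point along the path. C1-C8 has made 67% of its change in bond order, and C6-O4 has made 10% of its change in bond order. The two forming bonds have made 38% of their change in bond order on average. The blind forecast that the transition state would be central does not hold: the transition state is early.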